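Looking at `Fc1c(F)c(F)c([C:3]2=[CH:1][CH2:4][CH:2]=[CH:9][CH2:10]2)c(F)c1F>>Fc1c(F)c(F)c(-[c:3]2[cH:1][cH:4][cH:2][cH:9][cH:10]2)c(F)c1F.[H][H]`, which bonds have to be made and which have to be broken?

As drawn, from left to right, this step is a loss of dihydrogen from a cyclohexa-1,4-diene to an arene. H4-H10 is the one bond that forms, and H4-C4 and C10-H10 are the two that break. Let us take this slowly, from the reactant. Its central ring has six members, closed through C3, C1, C4, C2, C9 and C10. C1-C3 and C9-C2 are the two double bonds of that ring as drawn. C4 and C10 are its two methylene carbons, and they stand opposite each other in the ring. C4 carries H4 and a second hydrogen, and C10 carries H10 and a second hydrogen. The two hydrogens that end up in dihydrogen therefore start on different carbons. C1, C2 and C9 carry one hydrogen each and keep it.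

C3 carries no hydrogen. Its substituent is a pentafluorophenyl group, a benzene ring with fluorine on all five of its free positions, and none of that group's bonds stands among those that change. C10 is a direct neighbour of C3, whereas C4 is joined to C3 through C1.

The ring bonds change as well. C4-C1, C4-C2, C3-C10 and C10-C9 are single as drawn in the reactant, and each gains double-bond character. What is new in the product is a second benzene ring, built from the same six carbons, with C1-C3 and C9-C2 now among its ring bonds. In it, C4 and C10 bear one hydrogen each, and C3 bears the pentafluorophenyl group.

On geometries from B3LYP-D3(BJ)/def2-SVP throughout: electronic energies in the gas phase, with barriers from the reactant at its lowest located minimum.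

The barrier of this step: 45.9 kcal/mol at B3LYP-D3(BJ)/def2-SVP; 49.7 kcal/mol at ωB97M-V/def2-TZVP; the move, +3.8 kcal/mol.

Over 73 steps of the class, computed alike, that change has a median of +3.6 kcal/mol; its middle eight tenths run from +3.2 kcal/mol to +4.0 kcal/mol: this step lies inside that span.

In eight of ten or more of these steps the class's median, added to the barrier at B3LYP-D3(BJ)/def2-SVP, gave the barrier at ωB97M-V/def2-TZVP to within 0.4 kcal/mol: on a next step of the class computed alike allow for that much.

On this step itself 45.9 kcal/mol with the median added gives 49.5 kcal/mol, 0.2 kcal/mol from the 49.7 kcal/mol at ωB97M-V/def2-TZVP: within that allowance; with nothing added the two barriers lie 3.8 kcal/mol apart; this step is one of the 73 steps counted.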